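The drawn structures are these: `c1c(NC(=S)Nc2ccc(cc2)S(=O)(N)=O)ccc2c1c(ncn2)Nc1cc([C:3]#[CH:1])ccc1.C1C([N:5]=[N+:2]=[N-:6])CCCC1>>c1(S(N)(=O)=O)ccc(cc1)NC(Nc1ccc2c(c1)c(ncn2)Nc1cccc(c1)-[c:3]1[n:5]([n:2][n:6][cH:1]1)C1CCCCC1)=S`. In the substrate, C1 is the terminal alkyne carbon and bears a hydrogen, while C3 is joined to an aryl ring. The rest of the substrate, a quinazoline carrying a thiourea and a sulfonamide-bearing benzene ring, keeps its drawn bonds. In the azide, N5 carries the cyclohexyl ring, N2 is the central nitrogen and N6 is the terminal one. C1-N6 and C3-N5 are the new bonds. The product carries a five-membered triazole ring.

This is a cycloaddition of an azide to a terminal alkyne that gives the 1,5-triazole.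

The forecaster was shown the drawings, the bonds that change, the method and what was asked, and no number. The forecaster pictured both new bonds forming in one step. It reasoned that the azide should bend at N2 and the alkyne should bend away from linearity. The forecaster argued that this distortion would supply much of the barrier, and that the interaction energy would repay only part of it. The forecaster expected contact between the secondary alkyl group on N5 and the aryl ring on C3 to keep N5 further off. It thought that the aryl group could stabilise developing charge or radical character at C3. The forecaster concluded that C1-N6 should be the shorter of the two forming bonds at the transition state. It reasoned that a strongly exothermic step should have a fairly reactant-like transition state. The forecaster argued that weak attractions between the partners would be given up at the saddle point, adding to the barrier. It thought that placing N5 against C3 would add to the barrier and that aryl conjugation would take some of it away.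

Both geometries and energies were taken from OrbMol v2 (a neural network potential). The potential was built to copy ωB97M-V with def2-TZVPD. A small network taught on similar steps at the potential's target DFT level corrected both geometries and energies. Gas-phase electronic energy is meant, measured from the complex of the two partners.

The step carries an energy of reaction of -67.8 kcal/mol, between the path's two minima. The computation gives a 25.5 kcal/mol barrier. The blind forecast of 23.0 kcal/mol for the barrier lies 2.5 kcal/mol under the calculated value. A single conformer and arrangement of the partners was followed, and a lower one is not ruled out.

Bonds come next: GFN2-xTB provided the Wiberg bond orders and the charges. The two forming bonds show a C1-N6 bond order of 0.33 at the saddle and a C3-N5 bond order of 0.23. The bonds inherited from the reactants show a C1-C3 bond order of 2.52, an N5-N2 bond order of 1.51 and an N2-N6 bond order of 2.01.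

In the product, the two new bonds show C1-N6 at 1.35 Å at the path's product end and C3-N5 measuring 1.36 Å at the product end. The saddle point has C1-N6 at 2.06 Å. The forecast of 2.08 Å for C1-N6 is 0.02 Å longer than the calculated value. For the bond at C3, the optimised structure has C3-N5 measuring 2.19 Å in the transition state. The forecast of 2.28 Å for C3-N5 is 0.09 Å longer than the calculated value.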